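Let us put the two reactants side by side on the board. The methyl member is `[H]/N=[C:6](\[O:4][C:3](=C)C)[NH2:8]` and the hydrogen member is `[H]/N=[C:6](\[O:4][CH:3]=C)[NH2:8]`. In both, O4 joins the vinyl carbon C3 to the carbon C6, and C6 also bears an imino nitrogen and the amino nitrogen N8. The one group that varies sits directly on C3, an atom that gives up one bond and receives another. Written out for the methyl member, the step is `[H]/N=[C:6](\[O:4][C:3](=C)C)[NH2:8]>>C=[C:3](C)[NH2:8].N=[C:6]=[O:4]`. Between reactant and products, C3-N8 forms, C3-O4 breaks and C6-N8 breaks, and the four reacting atoms C3, O4, C6 and N8 make a ring of four at the saddle point.

What would one say from the drawings alone? The forecaster reasoned that C3 would carry a share of positive charge at the saddle point. It reasoned that a methyl group there should donate electron density, ease the departure of O4 and support C3. The forecaster thought that the extra substituent would also stabilise whatever alkene-like character remains. From this it expected the methyl member to have the lower barrier, by a clear margin.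

Now we need energies, and for those the level is B3LYP-D3/TZVP in the gas phase and the energies are given in electronic energy, unless something else is named; a barrier is counted from the reactant as the data set optimised it on its own. The energies are the RGD1 data set's own, at B3LYP-D3/TZVP; the set assigned each saddle point to its reaction with a trained classifier and reports no path followed from any of them at a DFT level; bond orders and charges are ours, at B3LYP-D3(BJ)/def2-SVP on the data set's geometries. On the two barriers, the blind forecast that the methyl member would have the lower barrier holds: the barrier in electronic energy at B3LYP-D3/TZVP in the gas phase (above the reactant as the data set optimised it on its own) for the methyl member, 56.4 kcal/mol, is lower than that for the hydrogen member, 57.9 kcal/mol. Put as a difference, the barrier in electronic energy at B3LYP-D3/TZVP in the gas phase (above the reactant as the data set optimised it on its own) of the methyl member lies 1.5 kcal/mol below that of the hydrogen member. On the size of that gap, the blind forecast of 2.0 kcal/mol for the gap by which the methyl member would lie below the other, both barriers taken in electronic energy at B3LYP-D3/TZVP in the gas phase (above the reactant as the data set optimised it on its own), came out 0.5 kcal/mol too large, which counts as a hit.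

Next we look at each saddle point, bond by bond, and for that bond orders are Wiberg bond orders in the IAO basis, at B3LYP-D3(BJ)/def2-SVP on the data set's geometries. The varied group stands on C3. We ask about the bond from C3 to oxygen: the share of its change in bond order that C3-O4 has made at the transition state of the hydrogen member, 49%, and that at the transition state of the methyl member, 51%, are about the same. Then the new bond at the same carbon: the share of its change in bond order that N8-C3 has made at the transition state of the hydrogen member, 48%, and the share of its change in bond order that C3-N8 has made at the transition state of the methyl member, 45%, are about the same. Then the bond one atom further off from the varied group: the share of its change in bond order that C6-N8 has made at the transition state of the hydrogen member, 24%, and that at the transition state of the methyl member, 23%, are about the same.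

Within each member we can also set bonds against each other. For the hydrogen member, C3-O4 and N8-C3 are about equally far along at the transition state of the hydrogen member. For the methyl member, C3-O4 is further along than C6-N8 at the transition state of the methyl member. On the average over the three bonds, the mean share of their change in bond order that the three forming and breaking bonds have made at the transition state of the hydrogen member, 40%, and that at the transition state of the methyl member, 40%, are about the same. On how evenly they change, the synchronicity at the transition state of the hydrogen member, 0.80, and that at the transition state of the methyl member, 0.79, are about the same. On where the saddle point sits, the transition state is central in both members. That leaves the energy of the step itself, isocyanic acid and the enamine set against the reactant: the reaction energy in electronic energy at B3LYP-D3/TZVP in the gas phase (between the molecules of the two sides, each as the data set optimised it on its own) for the hydrogen member, -3.6 kcal/mol, and that for the methyl member, -4.5 kcal/mol, are about the same.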